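Acetate and hydrogen sit on neighbouring ring carbons in `[C@H]1(O)[C@H:3]([O:4][C:7](C)=[O:2])[C@H:8]([C@H]2C[C@@]12C(=O)NC)n1cnc2c(O)ncnc12>>[C@H]1(O)[CH:3]=[C:8]([C@@H]2[C@]1(C2)C(NC)=O)n1c2c(c(ncn2)O)nc1.[OH:2][C:7](C)=[O:4]`: C3 bears the acetate through O4, and C8 bears H8 and a ring nitrogen of the purine. A cyclopropane carbon stands next to C8, and the carbon bearing the hydroxyl group stands next to C3. The reaction is a loss of acetic acid from an acetate. Two bonds break, C3-O4 and C8-H8, and one forms, O2-H8. In the drawn product, C7-O2 turns into a single bond, O4-C7 becomes double and C8-C3 rises to a double bond.

The forecaster reasoned that no base would assist in the gas phase, so the barrier should be that of an unaided step. It judged the entropy cost to be small because the ring would hold H8 close to O4. The forecaster reasoned that positive charge should develop at C3. It thought that the hydroxyl-bearing carbon and the nitrogen on C8 would discourage that charge. The forecaster expected the same nitrogen to make H8 more acidic and to stabilise the new alkene. The forecaster pictured an asynchronous transition state, with carbon-oxygen cleavage in front of a relatively advanced proton transfer.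

The reactant has C3-O4 measuring 1.43 Å at the reactant end of the path and C8-H8 measuring 1.09 Å at the reactant end. The saddle point shows O2-H8 of length 1.18 Å and C3-O4 at 1.87 Å and C8-H8 at 1.45 Å. The acetic acid product has O2-H8 at 1.00 Å at the end of the path. Concerning the breaking carbon-oxygen bond, the blind guess of 2.10 Å for C3-O4 in the transition state came out 0.23 Å too long. The forecast of 1.32 Å for C8-H8 lay 0.13 Å too short.

Bond orders are of Wiberg's kind, taken from GFN2-xTB. The saddle point carries a C3-O4 bond order of 0.42 in the transition structure, a C8-H8 bond order of 0.34 and an O2-H8 bond order of 0.49. On this measure the guess that carbon-oxygen cleavage would lead did not hold, as C8-H8 is further broken than C3-O4. Around the acetate carbon C7 stand a C7-O2 bond order of 1.40 and an O4-C7 bond order of 1.47, and the ring bond between the two reacting carbons has a C8-C3 bond order of 1.30.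

Behind the structures and energies stands the neural network potential OrbMol v2. The potential imitates ωB97M-V with def2-TZVPD. A small network taught on like steps at the potential's target DFT level corrected each electronic energy. For the energies, the measure is gas-phase free energy (Grimme's treatment of low modes, 298 K, 1 atm), from the minimum on the reactant side. The climb comes out as an activation barrier of 45.8 kcal/mol. The blind forecast of 42.0 kcal/mol for the barrier came out 3.8 kcal/mol too low. For the step as a whole, the calculation finds a 0.4 kcal/mol reaction energy between the two end minima, where the products lie together as one complex. One starting conformer lies behind the barrier. Not drawn is a hydrogen bond at the end, from the former H8 to a ring nitrogen. Thermal terms stem from the potential without the correction.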